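Bonds to make and break, by atom label as drawn: `CO[C:5]([CH:7]=[CH2:6])=[CH2:8].C1CC[C:2](=[S:9])C1>>CO[C:5]1=[CH:7][CH2:6][S:9][C:2]2(CCCC2)[CH2:8]1`.

As drawn, from left to right, this step is a hetero-Diels-Alder reaction of a diene with a thiocarbonyl compound.

The left side has two molecules. One is an open-chain diene: C8 and C6 are its methylene ends, C5 and C7 its inner carbons, with double bonds at C8-C5 and C7-C6 and a single bond at C5-C7. C5 carries a methoxy group and C7 carries one hydrogen. The other molecule is cyclopentanethione, a five-membered carbon ring in which C2 carries S9 through a double bond.

The right side is one molecule, with a new six-membered ring made of C8, C5, C7, C6, S9 and C2. C8-C2 and C6-S9 are the new bonds. Nothing is broken outright on this drawing. C8-C5 drops to a single bond, C7-C6 drops to a single bond, C2-S9 drops to a single bond, and C5-C7 rises to a double bond.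

The orientation as drawn: the diene end beside the methoxy-bearing carbon, C8, bonds to the ring carbon C2, and the other end, C6, bonds to sulfur. C2 ends up as a spiro centre shared by the five-membered and six-membered rings, carrying S9, C8 and two ring methylene groups. The methoxy group stands on C5, at one end of the new double bond.

The comparison is of electronic energies in the gas phase; each reaction energy is taken between the separate, relaxed molecules of the two sides; the two levels differ in how the energy is computed, not in the structures: the geometries are those of B3LYP-D3(BJ)/def2-SVP.

At B3LYP/def2-SVP this step's reaction energy is -27.4 kcal/mol; at B3LYP-D3(BJ)/def2-SVP it is -37.6 kcal/mol: a shift of -10.2 kcal/mol.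

Among the 160 steps counted for this class, shifts run from -14.2 kcal/mol to -7.9 kcal/mol in eight cases of ten, with a median of -11.5 kcal/mol; this step is among those counted and lies inside that span.

Given a further step of the class, the estimate of the reaction energy at B3LYP-D3(BJ)/def2-SVP is the value at B3LYP/def2-SVP less 11.5 kcal/mol; 3.6 kcal/mol is the margin (how far that span reaches from its median); that margin is on the change of level alone.

On this step: -27.4 kcal/mol less 11.5 kcal/mol gives -38.9 kcal/mol; the value computed at B3LYP-D3(BJ)/def2-SVP is -37.6 kcal/mol, 1.3 kcal/mol away, inside the margin; the rule aside, 10.2 kcal/mol separates the value at B3LYP/def2-SVP from the value at B3LYP-D3(BJ)/def2-SVP.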